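I read the drawing before anything else: `O[C@@H]1[C@H](O[C@H]([C@@H]([C@H]1O)O)Oc1ccc([C@H]2[C@H](O)c3ccc(OC)cc3OC2)c(OC[CH:5]=[CH2:7])[c:9]1)CO>>c1c2OC[C@@H](c3c4[c:9](c(O[C@@H]5O[C@H](CO)[C@H]([C@@H]([C@H]5O)O)O)cc3)[C@@H:5]([CH2:7])CO4)[C@H](O)c2ccc1OC`. C9 is a bare ring carbon, the radical centre. One ring neighbour of C9 carries an oxygen, and that oxygen bears the sugar ring. The other ring neighbour carries the oxygen of the allyl group. From that oxygen the chain runs through a methylene to C5. C5 is double-bonded to C7, and C7 is a terminal methylene. As drawn, the step is an attack of an aryl radical on an allyl group that closes a five-membered ring. C5-C9 forms. C7-C5 drops to a single bond. The new ring holds C9, the neighbour with the allyl oxygen, that oxygen, the methylene and C5. In the product C7 is the radical centre. That is the bookkeeping. I commit to it and turn to the transition state. How far apart are C5 and C9 there? How long is C7-C5? The computed structure shows C5-C9 of length 2.27 Å at the transition state, with C7-C5 measuring 1.35 Å in the transition state. I want the same bonds in the outer pictures beside these. For the double bond I note C7-C5 of length 1.32 Å at the reactant end. For the closed ring I note C5-C9 at 1.53 Å in the path's last minimum, alongside C7-C5 at 1.48 Å in the path's last minimum. Now the energy. How high is the barrier? For the energies, values are gas-phase free energy (low modes treated after Grimme, at 298 K and 1 atm), counted from the minimum on the reactant side. Behind both geometries and energies stands OrbMol v2, a neural network potential. The calculation shows a barrier of 3.1 kcal/mol. Where does the step finish? I close with a -27.5 kcal/mol reaction energy, from the first minimum to the last. A single initial conformer underlies the barrier. The potential aims to copy ωB97M-V in def2-TZVPD.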